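How far can the median barrier of a class stand in for one of its members? Here is a case to try the question on, starting from the drawings.

The two reactants are `N[C:9](O)=[O:2]` and `O=[C:5]=[N:3]O`. In `N[C:9](=[O:2])O`, C9 is drawn with a double bond to O2 and carries an amino group and a hydroxyl group besides. In `O=[C:5]=[N:3]O`, C5 is the middle atom of a cumulated chain: a double bond to an outer oxygen on one side, a double bond to N3 on the other, and N3 carries a hydroxyl group. The product is `N[C:9]1(O)[O:2][C:5](=O)[N:3]1O`, a four-membered ring that runs C9, O2, C5, N3 and back to C9. To get there, two bonds form: C9-N3 closes, and O2-C5 closes. Inside the new ring C9-O2 drops to a single bond, and N3-C5 drops to a single bond as well. The outer oxygen on C5 stays doubly bonded as drawn, and the amino and hydroxyl groups on C9 come along untouched. At the saddle point the reacting atoms form a ring of four atoms.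

How high is the climb into such a ring? For the numbers, what follows is electronic energy at ωB97M-V/def2-TZVP on geometries from B3LYP-D3(BJ)/def2-SVP in the gas phase wherever nothing else is named, with each barrier counted from the complex of the two partners. For this pair of molecules the calculation finds a barrier of 25.7 kcal/mol in electronic energy above the complex of the two partners at ωB97M-V/def2-TZVP//B3LYP-D3(BJ)/def2-SVP in the gas phase. Where does the product end up against the starting complex? The path ends with a reaction energy of 5.4 kcal/mol in electronic energy between the minima at the two ends of the path at ωB97M-V/def2-TZVP//B3LYP-D3(BJ)/def2-SVP in the gas phase. As for the place of the top on the path, the saddle point is central.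

Now the relatives. What do the members share?

What makes these reactions one class: C9-N3 and O2-C5 form, and C9-O2 and N3-C5 change their bond order; two reactant molecules; the RGD1 data set, computed anew at B3LYP-D3(BJ)/def2-SVP. Nothing else is shared by rule. The numbers of the class are counted over the 34 reactions of this class from the RGD1 data set that we have computed anew, each with a path of our own that joins its two ends.

Counted over that set, the anchor is a median barrier of the class of 41.6 kcal/mol in electronic energy above the complex of the two partners. What does the card say for the present pair when this pair is kept out of the count? In the result, the class card's estimate of 42.1 kcal/mol for the barrier in electronic energy above the complex of the two partners at ωB97M-V/def2-TZVP//B3LYP-D3(BJ)/def2-SVP in the gas phase, made without this reaction, came out 16.4 kcal/mol too high. How good is this way of estimating across the set itself? The test by leaving out gives a mean absolute error of 10.0 kcal/mol for the card's own estimate of the barrier in electronic energy (the median of the other members), each member left out in turn. In the same test, for 18% of the members the left-out estimate lies within two kcal/mol of the calculated barrier.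

That leaves the geometry of the top. How widely do the two forming bonds spread across the set? For the carbon-nitrogen contact the spread runs from a 10th-percentile C9-N3 length of 1.54 Å at the transition states of the class to a 90th-percentile C9-N3 length of 2.22 Å. For the oxygen-carbon contact it runs from a 10th-percentile O2-C5 length of 1.61 Å to a 90th-percentile O2-C5 length of 2.16 Å. What did the card give for this pair? For one bond, the class card's estimate of 1.94 Å for C9-N3 at the transition state, made without this reaction, came out 0.11 Å too short. For the other, the class card's estimate of 1.84 Å for O2-C5 at the transition state, made without this reaction, came out 0.30 Å too long. The optimised saddle point of this reaction itself has C9-N3 at 2.05 Å and O2-C5 at 1.54 Å at the transition state.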